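Which bonds are new and which are gone on the product side of this step: `COc1ccc([C:6]#[N+:8][CH2-:5])cc1.FC(F)(F)[C:9]#[N:3]>>COc1ccc([C:6]2=[N:8][CH2:5][N:3]=[C:9]2C(F)(F)F)cc1`?

In the first molecule on the left, `[CH2-:5][N+:8]#[C:6]c1ccc(OC)cc1`, C6 bears a benzene ring with a methoxy group in the para position, and C5, on the other side of N8, bears two hydrogens. In the second, `[N:3]#[C:9]C(F)(F)F`, C9 bears a trifluoromethyl group and N3 carries no substituent. N8 has the formal positive charge and C5 the formal negative charge. The step drawn here, read from left to right, is a 1,3-dipolar cycloaddition of a nitrile ylide to a nitrile.

The right-hand side is a single molecule, `COc1ccc([C:6]2=[N:8][CH2:5][N:3]=[C:9]2C(F)(F)F)cc1`, which holds a five-membered ring. Read round, this ring runs C6, N8, C5, N3, C9 and closes back on C6. Two bonds form, C6-C9 and C5-N3. The new bond C6-C9 joins the carbon with the methoxyphenyl ring to the carbon with the trifluoromethyl group, and these two groups now stand on neighbouring ring atoms. The new bond C5-N3 joins the methylene carbon to the nitrogen of the nitrile, and C5 now stands between N8 and N3. No pair of atoms joined on the left stands apart on the right. C9-N3 and C6-N8 are each drawn as a triple bond on the left and as a double bond on the right. The ring holds two double bonds, each between a ring carbon and a ring nitrogen. The product is drawn neutral at N8 and at C5, the two atoms that carry the formal charges on the left.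

Reaction energies are differences between the separate, relaxed molecules of the two sides; the energies are electronic, in the gas phase; the geometries come from B3LYP-D3(BJ)/def2-SVP and stay the same at both levels. This step's reaction energy reads -70.4 kcal/mol at B3LYP-D3(BJ)/def2-SVP and -64.1 kcal/mol at B3LYP-D3(BJ)/def2-TZVP; that is a shift of +6.3 kcal/mol. Over 39 counted steps of this class, the median shift is +6.0 kcal/mol and eight of ten fall between +5.2 kcal/mol and +6.6 kcal/mol; this step is among those counted and lies inside that span. For a further step of this class, the reaction energy at B3LYP-D3(BJ)/def2-TZVP is estimated as the one at B3LYP-D3(BJ)/def2-SVP plus 6.0 kcal/mol, allowing 0.8 kcal/mol, as far as that span reaches from the median; what the margin covers is the shift's spread among the counted steps, not the error of either level. For this step the rule yields -70.4 kcal/mol plus 6.0 kcal/mol, that is -64.4 kcal/mol, against -64.1 kcal/mol at B3LYP-D3(BJ)/def2-TZVP, a gap of 0.3 kcal/mol, inside the margin. This step's reaction energy is better taken from ωB97M-V/def2-TZVP, which on the same geometries gives -73.1 kcal/mol.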